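Start with the groups as drawn. The molecule `COC(=O)[N-:2][N+:5](C)=[CH2:4]` carries an ester group on N2 and a methyl group on N5, and C4 is a bare methylene end. The alkyne `OC[C:3]#[CH:6]` has a hydroxymethyl group on C3, and C6 is its terminal carbon. The alkyne of the other member, `FC(F)(F)[C:3]#[CH:6]`, has a trifluoromethyl group on C3 instead.

Which bonds change? The reaction as drawn is `COC(=O)[N-:2][N+:5](C)=[CH2:4].OC[C:3]#[CH:6]>>COC(=O)[N:2]1[N:5](C)[CH2:4][C:3](CO)=[CH:6]1`. C4-C3 forms and N2-C6 forms. C4-N5 drops to a single bond, and C3-C6 ends as a double bond. The product `COC(=O)[N:2]1[CH:6]=[C:3](CO)[CH2:4][N:5]1C` holds a five-membered ring. The varied group sits directly on C3, an atom that gains a bond.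

What should that group do to the barrier? The forecaster reasoned that the trifluoromethyl group would pull electron density strongly from the triple bond and lower its empty orbital. It expected C6 to become the electron-poor site, where the nucleophilic N2 would attack. It reasoned that the hydroxymethyl group would give a less activated alkyne. The forecaster concluded that the trifluoromethyl alkyne would have the lower barrier, and it guessed a size for the gap.

Here the level is ωB97M-V/def2-TZVP//B3LYP-D3(BJ)/def2-SVP in the gas phase, energies are told in electronic energy and a barrier is measured from the separated molecules, save where something else is named. On the two barriers, the blind forecast that the trifluoromethyl member would have the lower barrier holds: the barrier in electronic energy above the separated molecules at ωB97M-V/def2-TZVP//B3LYP-D3(BJ)/def2-SVP in the gas phase for the trifluoromethyl member, 0.4 kcal/mol, is lower than that for the hydroxymethyl member, 5.9 kcal/mol. In the calculation, the barrier in electronic energy above the separated molecules at ωB97M-V/def2-TZVP//B3LYP-D3(BJ)/def2-SVP in the gas phase of the hydroxymethyl member lies 5.5 kcal/mol above that of the trifluoromethyl member. The blind forecast of 3.0 kcal/mol for the gap by which the trifluoromethyl member would lie below the other, both barriers taken in electronic energy above the separated molecules at ωB97M-V/def2-TZVP//B3LYP-D3(BJ)/def2-SVP in the gas phase, came out 2.5 kcal/mol too small.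

What do the two transition states look like? The bond orders are of Wiberg's kind, in the IAO basis, at B3LYP-D3(BJ)/def2-SVP. The varied group stands on C3. The next bond to ask about is C4-C3. C4-C3 at the transition state of the trifluoromethyl member, 2.40 Å, is longer than that bond at the transition state of the hydroxymethyl member, 2.34 Å.

The other forming bond is N2-C6. The two members are about the same in the N2-C6 distance, the mean share of their change in bond order that the two forming bonds have made and the synchronicity, all at the transition state. Within each member, how do the two forming bonds stand against each other? At the transition state of the hydroxymethyl member, C4-C3 and N2-C6 are about equally far along, and N2-C6 and C4-C3 are about equally far along at the transition state of the trifluoromethyl member. And where on the path do these saddle points lie? The transition state is early in both members.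

Where does each member end? As computed, the reaction energy in electronic energy between the separate, relaxed molecules of the two sides at ωB97M-V/def2-TZVP//B3LYP-D3(BJ)/def2-SVP in the gas phase for the trifluoromethyl member, -75.3 kcal/mol, is lower than that for the hydroxymethyl member, -68.9 kcal/mol.

Does the barrier go along with the C4-C3 distance in this pair?

In this pair the lower barrier in electronic energy above the separated molecules at ωB97M-V/def2-TZVP//B3LYP-D3(BJ)/def2-SVP in the gas phase goes with the longer C4-C3 distance at the transition state.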